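Two molecules meet here. In the alkyne `CN(C)C(=O)C[C:9]#[CH:4]`, C9 bears a methylene, and that methylene carries the dimethylamide group; C4, the other end of the triple bond, bears one hydrogen and nothing else. The methylene stands between C9 and the carbonyl carbon of the amide, so the amide group sits on neither alkyne carbon directly. In diazomethane, `[CH2:6]=[N+:1]=[N-:8]`, C6 bears two hydrogens, N8 is the terminal nitrogen with the formal negative charge, and N1 stands between them with the formal positive charge.

Each end of the dipole has to find one alkyne carbon, and two pairings exist. The substituted carbon at carbon path is drawn as `[CH2:6]=[N+:1]=[N-:8].CN(C)C(=O)C[C:9]#[CH:4]>>CN(C)C(=O)C[C:9]1=[CH:4][N:8]=[N:1][CH2:6]1`: C6-C9 forms and N8-C4 forms, giving the ring `CN(C)C(=O)CC1=CN=NC1`. The substituted carbon at nitrogen path is drawn as `[CH2:6]=[N+:1]=[N-:8].CN(C)C(=O)C[C:9]#[CH:4]>>CN(C)C(=O)C[C:9]1=[CH:4][CH2:6][N:1]=[N:8]1`: C6-C4 forms and N8-C9 forms, giving the ring `CN(C)C(=O)C[C:9]1=[CH:4][CH2:6][N:1]=[N:8]1`. Each product has five ring atoms, and C6 is a ring methylene in both. C6-N1 drops to a single bond and C4-C9 drops from a triple to a double bond on both paths. Besides C4, C9 has C6 as ring neighbour in one product and N8 in the other.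

From these structures the forecaster reasoned that the methylene would insulate the amide carbonyl from the triple bond. It thought that the alkyne would behave like an ordinary alkyl-substituted terminal acetylene. It reasoned that the filled orbital of the dipole would govern its reactivity, with C6 as the nucleophilic end. The forecaster argued that C6 would seek C4, the less shielded carbon with the larger coefficient in the empty orbital of the alkyne. It expected that the slimmer N8 would then close onto C9. The forecaster judged that the reverse pairing would pay for a shielded carbon and an orbital mismatch. It reasoned that a plain alkyl chain would polarize the alkyne only weakly, and it judged that the discrimination would be real but limited. The forecaster expected that the substituted carbon at nitrogen path would have the lower barrier, and it guessed a figure for the gap by which that path would lie below the other.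

The setting, unless another is named: electronic energy, ωB97M-V/def2-TZVP//B3LYP-D3(BJ)/def2-SVP, the gas phase, with a barrier measured from the separated molecules. On the direction of the gap, the blind forecast that the substituted carbon at nitrogen path would have the lower barrier does not hold: the barrier in electronic energy above the separated molecules at ωB97M-V/def2-TZVP//B3LYP-D3(BJ)/def2-SVP in the gas phase on the substituted carbon at carbon path, 15.2 kcal/mol, is lower than that on the substituted carbon at nitrogen path, 16.3 kcal/mol. The blind forecast of 2.0 kcal/mol for the gap by which the substituted carbon at nitrogen path would lie below the other, both barriers taken in electronic energy above the separated molecules at ωB97M-V/def2-TZVP//B3LYP-D3(BJ)/def2-SVP in the gas phase, came out 3.1 kcal/mol too large.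

Both paths pass through a transition state in which the reacting atoms form a ring of five atoms. How far have the new bonds come there? Progress is counted in bond order, and the bond orders are of Wiberg's kind, in the IAO basis, at B3LYP-D3(BJ)/def2-SVP. In the optimised structure of one pairing, C6-C9 has made 31% of its change in bond order at the transition state of the substituted carbon at carbon path, and N8-C4 has made 23% of its change in bond order. In the optimised structure of the other, C6-C4 has made 30% of its change in bond order at the transition state of the substituted carbon at nitrogen path, and N8-C9 has made 21% of its change in bond order. Placed along the reaction coordinate, the transition state is early in both paths. Set side by side, the two paths are about the same in the mean share of their change in bond order that the two forming bonds have made and the synchronicity, all at the transition state.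

Between the two saddle points, the barrier in electronic energy above the separated molecules at ωB97M-V/def2-TZVP//B3LYP-D3(BJ)/def2-SVP in the gas phase of the substituted carbon at nitrogen path lies 1.1 kcal/mol above that of the substituted carbon at carbon path. On these computed barriers, the substituted carbon at carbon path is favoured over the substituted carbon at nitrogen path, of the paths computed.

The discussion now moves on to the two rings drawn at the outset, and the reaction energy in electronic energy between the separate, relaxed molecules of the two sides at ωB97M-V/def2-TZVP//B3LYP-D3(BJ)/def2-SVP in the gas phase on the substituted carbon at nitrogen path, -58.6 kcal/mol, is lower than that on the substituted carbon at carbon path, -57.0 kcal/mol. A second pair of barriers completes the comparison: the barrier in electronic energy above the separated molecules at B3LYP-D3(BJ)/def2-SVP in the gas phase on the substituted carbon at carbon path, 11.4 kcal/mol, is lower than that on the substituted carbon at nitrogen path, 13.0 kcal/mol.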